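On seeing `C/[C:4](=[CH:1]\N)[CH2:9][CH:8]=O` beside `[CH2:9]=[C:4](C)[CH:1](N)[CH:8]=O`, the forecaster thought of a formyl group wandering from one end of a three-carbon unit to the other. The drawn structures say this much: C9-C8 breaks, C8-C1 forms, C4-C1 drops to a single bond, and C9-C4 rises to a double bond. The labelled reaction is `C/[C:4](=[CH:1]\N)[CH2:9][CH:8]=O>>C[C:4]([CH:1](N)[CH:8]=O)=[CH2:9]`. The amino group stands on C1 and the methyl group on C4.

What has to be known about the cost? The forecaster reasoned that a shift of a saturated carbon fragment of this kind should be very costly. It reasoned that an acyl carbon could take up electron density, so that the transition state would turn polar. The amino group was expected to support the allylic part of such a structure, and the methyl group was expected to help a little. The forecaster concluded that the barrier should lie well below that of an unassisted alkyl shift, but that it should stay above that of an allowed pericyclic step.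

What has to be known about the geometry? The forecaster pictured C8 bridging the two ends, and it expected both partial bonds to be long and close to each other in length. It expected the breaking bond to be marginally the longer one, since it thought the step would be somewhat uphill. The transition state as a whole should, in the forecaster's view, be central.

Now to the calculation, and to the geometry before anything else. The reacting atoms C1, C4, C9 and C8 form a ring of four atoms at the saddle point, which carries a single imaginary frequency of 865i cm-1. How long is the new bond there? The optimised structure has C8-C1 at 2.02 Å at the transition state, against C8-C1 at 1.53 Å at the product end of the path. On this distance, the blind forecast of 2.15 Å for C8-C1 at the transition state came out 0.13 Å too long, which counts as a hit. And the bond that is given up? It starts as C9-C8 at 1.51 Å at the reactant end of the path, and the saddle point shows C9-C8 at 2.03 Å at the transition state. The forecast of 2.20 Å for C9-C8 came out 0.17 Å too long.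

Lengths alone do not tell how far the bonding has changed, and for that a definition is needed: by bond order is meant the Wiberg bond order in the IAO basis, by charge the IAO charge, at B3LYP-D3(BJ)/def2-SVP. The saddle point then shows C8-C1 with a bond order of 0.44 at the transition state and C9-C8 with a bond order of 0.46. The allylic frame has C9-C4 with a bond order of 1.28 and C4-C1 with a bond order of 1.25. In terms of progress, C8-C1 stands at 46% of its change in bond order, and C9-C8 stands at 54% of its change in bond order. Computed over both, the two forming and breaking bonds have made 50% of their change in bond order on average, with a synchronicity of 0.92 at the transition state. As for the course of the path, along the path the bonds change in one stage. Where the saddle point lies is the next question: the blind forecast that the transition state would be central holds: the saddle point is central.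

How high is it? A convention comes before any energy: unless something else is named, an energy here is an electronic energy at ωB97M-V/def2-TZVP on geometries from B3LYP-D3(BJ)/def2-SVP in the gas phase, and a barrier is counted from the minimum at the reactant end of the path. The two ends of the path are separated by a 4.5 kcal/mol reaction energy in electronic energy between the minima at the two ends of the path at ωB97M-V/def2-TZVP//B3LYP-D3(BJ)/def2-SVP in the gas phase. Does the height depend on the functional chosen? One functional gives a barrier of 63.7 kcal/mol in electronic energy above the minimum at the reactant end of the path at B3LYP-D3(BJ)/def2-SVP in the gas phase. A second gives a barrier of 63.5 kcal/mol in electronic energy above the minimum at the reactant end of the path at M06-2X/def2-TZVP//B3LYP-D3(BJ)/def2-SVP in the gas phase. The third yields a barrier of 64.6 kcal/mol in electronic energy above the minimum at the reactant end of the path at ωB97M-V/def2-TZVP//B3LYP-D3(BJ)/def2-SVP in the gas phase. Against that number, the blind forecast of 34.0 kcal/mol for the barrier in electronic energy above the minimum at the reactant end of the path at ωB97M-V/def2-TZVP//B3LYP-D3(BJ)/def2-SVP in the gas phase came out 30.6 kcal/mol too low.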